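In the step `CO[C:8]([O:9][CH2:3][C:5](c1cccc(Cl)c1)=[CH2:7])=[S:6]>>CO[C:8](=[O:9])[S:6][CH2:7][C:5](c1cccc(Cl)c1)=[CH2:3]`, which bonds are made and broken, between which atoms, and what sits at the reacting atoms on each side?

S6-C7 has to be made and O9-C3 has to be broken. The step drawn here, read from left to right, is a [3,3] rearrangement of an O-allylic thiono compound to the S-allylic thiolo compound, drawn as one step.

The reactant, `[CH2:7]=[C:5]([CH2:3][O:9][C:8](=[S:6])OC)c1cccc(Cl)c1`, is built around C8, a carbon that carries a methoxy group, a double bond to S6 and a single bond to O9. O9 is bonded in turn to C3, a methylene carbon, and C3 is bonded to C5. C5 is an alkene carbon: it carries a meta-chlorophenyl group and a double bond to C7, the terminal methylene carbon of this molecule. The atoms S6, C8, O9, C3, C5 and C7 thus form an open chain, with S6 and C7 at its two ends. S6 has C8 as its one partner on this side.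

The product, `[CH2:3]=[C:5]([CH2:7][S:6][C:8](=[O:9])OC)c1cccc(Cl)c1`, has C8 as a carbonyl carbon: C8-O9 rises to a double bond and S6-C8 drops to a single bond. O9 has C8 as its one partner on this side. S6 is a divalent sulfur between C8 and C7. At the other end of the chain, C5-C7 drops to a single bond and C3-C5 rises to a double bond. C3 is the terminal methylene carbon of the product. C3 and C7 each carry two hydrogens and bear no further substituent. The one substituent on the three-carbon unit is the aryl group on C5, with its chlorine meta to the point of attachment.

Each reaction energy is taken between the reactant and the product, each at its lowest located minimum; the comparison is of electronic energies in the gas phase; the two levels differ in how the energy is computed, not in the structures: the geometries are those of B3LYP-D3(BJ)/def2-SVP. The reaction energy of this step is -15.8 kcal/mol at B3LYP-D3(BJ)/def2-SVP, -17.5 kcal/mol at B3LYP-D3(BJ)/def2-TZVP; that is a shift of -1.7 kcal/mol. Among the 367 steps counted for this class, the shift has its median at -2.3 kcal/mol; -2.7 kcal/mol to -1.8 kcal/mol holds eight of ten; this step is among those counted and lies over that span. Given a further step of the class, the estimate of the reaction energy at B3LYP-D3(BJ)/def2-TZVP is the value at B3LYP-D3(BJ)/def2-SVP less 2.3 kcal/mol; 0.5 kcal/mol is the margin (how far that span reaches from its median); it is the shift's spread that the margin measures: how near either level comes to the true value is another matter. This step by the rule: -15.8 kcal/mol less 2.3 kcal/mol comes to -18.1 kcal/mol; the value computed at B3LYP-D3(BJ)/def2-TZVP is -17.5 kcal/mol, a gap of 0.6 kcal/mol, outside the margin; taken over unchanged, the value at B3LYP-D3(BJ)/def2-SVP would lie 1.7 kcal/mol from the one at B3LYP-D3(BJ)/def2-TZVP.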